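Start with what is drawn. The alkene `[CH2:5]=[CH:10]C(F)(F)C(F)(F)F` has a plain methylene end, C5, and an inner carbon, C10, that carries one hydrogen and a pentafluoroethyl group, so all the fluorine sits one and two carbons away from C10. The partner is the peracid `C[C:9](=[O:7])[O:3][OH:6]`. Its outer oxygen O6 bears H6 and is tied through O3 to the carbonyl carbon C9, whose other oxygen is O7; a methyl group completes C9.

The products are the epoxide `FC(F)(F)C(F)(F)[C@@H:10]1[CH2:5][O:6]1` and the acid `C[C:9](=[O:3])[OH:7]`. Reading across the arrow, O6 ends up in a three-membered ring. C5-O6 forms and C10-O6 forms, while C5-C10 drops to a single bond. On the peracid side O6-O3 breaks and O6-H6 breaks. H6-O7 forms, so the proton is handed to the former carbonyl oxygen. O3-C9 rises to a double bond and C9-O7 drops to a single bond, which swaps the roles of the two oxygens on C9.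

All of that is written as one step through one saddle point. How high does that saddle point stand above the two starting molecules? And how does the answer depend on the method that is asked?

A convention is needed before any energy is quoted: unless something else is named, an energy here is an electronic energy at ωB97M-V/def2-TZVP on geometries from B3LYP-D3(BJ)/def2-SVP in the gas phase, and a barrier is counted from the separated molecules. On that footing the oxygen transfer has a barrier of 29.8 kcal/mol in electronic energy above the separated molecules at ωB97M-V/def2-TZVP//B3LYP-D3(BJ)/def2-SVP in the gas phase.

The same structures can then be handed to other methods, and keeping the structures of the saddle point and of the minima on both sides as B3LYP-D3(BJ)/def2-SVP gave them, the barrier in electronic energy above the separated molecules in the gas phase is 17.9 kcal/mol at B3LYP-D3(BJ)/def2-SVP, 34.1 kcal/mol at M06-2X/def2-TZVP, 21.0 kcal/mol at PBE0-D3(BJ)/def2-SVP, 30.1 kcal/mol at ωB97X-D/def2-TZVP and 29.8 kcal/mol at ωB97M-V/def2-TZVP.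

What does each of them do to the value of the method that supplied the geometries? Going through them in turn, set against B3LYP-D3(BJ)/def2-SVP, PBE0-D3(BJ)/def2-SVP//B3LYP-D3(BJ)/def2-SVP raises the barrier, counted from the separated molecules, by 3.1 kcal/mol, both in electronic energy in the gas phase. Next, set against B3LYP-D3(BJ)/def2-SVP, ωB97X-D/def2-TZVP//B3LYP-D3(BJ)/def2-SVP raises the barrier, counted from the separated molecules, by 12.2 kcal/mol, both in electronic energy in the gas phase. Finally, set against B3LYP-D3(BJ)/def2-SVP, M06-2X/def2-TZVP//B3LYP-D3(BJ)/def2-SVP raises the barrier, counted from the separated molecules, by 16.2 kcal/mol, both in electronic energy in the gas phase.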